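`C[Si](C)(C)[C@H:9]([CH2:1][CH:4]=[CH2:6])[C:3](Cl)=[CH2:2]`

Start with the groups on the reacting atoms. C9 carries a trimethylsilyl group and one hydrogen, and it is joined to C1 and to C3. C3 carries a chlorine and a double bond to the methylene end C2. C1 is a methylene joined to C4, and C4 is double-bonded to the methylene end C6. The step as drawn is `C[Si](C)(C)[C@H:9]([CH2:1][CH:4]=[CH2:6])[C:3](Cl)=[CH2:2]>>C[Si](C)(C)/[CH:9]=[C:3](\Cl)[CH2:2][CH2:6][CH:4]=[CH2:1]`.

The step drawn here, read from left to right, is a Cope rearrangement.

C6-C2 forms and C1-C9 breaks. C4-C1 and C9-C3 each rise to a double bond, and C6-C4 and C3-C2 each drop to a single bond. At the transition state the reacting atoms form a ring of six atoms in a chair shape.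

The forecaster reasoned that silicon on C9 would help a little as that carbon flattens. It thought the chlorine on C3 would lend slight help to the new bonding at C2. The forecaster concluded that the barrier should sit somewhat below that of the bare diene. The forecaster argued that the product should be favoured, since it would have a more substituted alkene and silicon on a doubly bonded carbon.

Unless the sentence names something else, read every energy as electronic energy at ωB97M-V/def2-TZVP on geometries from B3LYP-D3(BJ)/def2-SVP in the gas phase and every barrier as measured from the reactant at its lowest located minimum.

At the saddle point the calculation finds a barrier of 34.5 kcal/mol above the reactant at its lowest located minimum, in electronic energy at ωB97M-V/def2-TZVP//B3LYP-D3(BJ)/def2-SVP in the gas phase. The blind forecast of 30.0 kcal/mol for the barrier in electronic energy above the reactant at its lowest located minimum at ωB97M-V/def2-TZVP//B3LYP-D3(BJ)/def2-SVP in the gas phase turned out 4.5 kcal/mol too low.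

Zero-point energy is the energy of vibration that a molecule keeps even at absolute zero. With that term in, the step has a barrier of 33.9 kcal/mol above the reactant at its lowest located minimum, in electronic energy with zero-point energy at ωB97M-V/def2-TZVP//B3LYP-D3(BJ)/def2-SVP in the gas phase. Enthalpy brings a barrier of 33.3 kcal/mol above the reactant at its lowest located minimum, in enthalpy at ωB97M-V/def2-TZVP//B3LYP-D3(BJ)/def2-SVP in the gas phase. Harmonic free energy brings a barrier of 35.5 kcal/mol above the reactant at its lowest located minimum, in free energy (harmonic, 1 atm) at ωB97M-V/def2-TZVP//B3LYP-D3(BJ)/def2-SVP in the gas phase. Handling the low modes after Grimme gives a barrier of 34.8 kcal/mol above the reactant at its lowest located minimum, in free energy (low modes after Grimme, 1 atm) at ωB97M-V/def2-TZVP//B3LYP-D3(BJ)/def2-SVP in the gas phase. Turning to the standard state, the harmonic treatment gives a barrier of 35.5 kcal/mol above the reactant at its lowest located minimum, in free energy (harmonic, 1 M) at ωB97M-V/def2-TZVP//B3LYP-D3(BJ)/def2-SVP in the gas phase. The low-mode treatment on that footing gives a barrier of 34.8 kcal/mol above the reactant at its lowest located minimum, in free energy (low modes after Grimme, 1 M) at ωB97M-V/def2-TZVP//B3LYP-D3(BJ)/def2-SVP in the gas phase.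

Now the method. Level after level on the same structures (the saddle point and the minima on both sides, from B3LYP-D3(BJ)/def2-SVP), the barrier in electronic energy above the reactant at its lowest located minimum in the gas phase reads 29.0 kcal/mol at B3LYP-D3(BJ)/def2-SVP, 31.7 kcal/mol at M06-2X/6-31G(d), 32.6 kcal/mol at M06-2X/def2-TZVP and 34.5 kcal/mol at ωB97M-V/def2-TZVP. From B3LYP-D3(BJ)/def2-SVP to M06-2X/6-31G(d)//B3LYP-D3(BJ)/def2-SVP the barrier, counted from the reactant at its lowest located minimum, rises by 2.7 kcal/mol; both barriers are in electronic energy in the gas phase. Likewise, from B3LYP-D3(BJ)/def2-SVP to M06-2X/def2-TZVP//B3LYP-D3(BJ)/def2-SVP the barrier, counted from the reactant at its lowest located minimum, rises by 3.6 kcal/mol; both barriers are in electronic energy in the gas phase.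

Solvent comes last. At B3LYP-D3(BJ)/def2-SVP, in electronic energy, a conductor-like polarizable continuum model of acetonitrile in place of the gas phase moves the barrier, counted from the reactant at its lowest located minimum, by 0.4 kcal/mol: the two values count as about the same. Next, at B3LYP-D3(BJ)/def2-SVP, in electronic energy, the SMD (solvation model based on density) continuum model of acetonitrile in place of the gas phase moves the barrier, counted from the reactant at its lowest located minimum, by 0.1 kcal/mol: the two values count as about the same. Then, at B3LYP-D3(BJ)/def2-SVP, in electronic energy, a conductor-like polarizable continuum model of toluene in place of the gas phase moves the barrier, counted from the reactant at its lowest located minimum, by 0.2 kcal/mol: the two values count as about the same. Also, at B3LYP-D3(BJ)/def2-SVP, in electronic energy, the SMD (solvation model based on density) continuum model of toluene in place of the gas phase moves the barrier, counted from the reactant at its lowest located minimum, by 0.2 kcal/mol: the two values count as about the same.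

That leaves where the step leads. The step has a reaction energy that comes to -2.4 kcal/mol between the minima at the two ends of the path, in electronic energy at ωB97M-V/def2-TZVP//B3LYP-D3(BJ)/def2-SVP in the gas phase. It also has a reaction energy that comes to -2.4 kcal/mol between the reactant and the product, each at its lowest located minimum, in electronic energy at ωB97M-V/def2-TZVP//B3LYP-D3(BJ)/def2-SVP in the gas phase. The geometry's own method gives a reaction energy that comes to -2.8 kcal/mol between the minima at the two ends of the path, in electronic energy at B3LYP-D3(BJ)/def2-SVP in the gas phase. The blind forecast of -7.0 kcal/mol for the reaction energy in electronic energy between the reactant and the product, each at its lowest located minimum at ωB97M-V/def2-TZVP//B3LYP-D3(BJ)/def2-SVP in the gas phase turned out 4.6 kcal/mol too low.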